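What sits on the reacting atoms in `C=C/[C:4](c1ccc(C#N)cc1)=[CH:1]\[CH:6]=[CH:5]/[CH3:9]>>C=C[C@@H:4](c1ccc(C#N)cc1)/[CH:1]=[CH:6]\[CH:5]=[CH2:9]`? C4 carries a vinyl group and an aryl ring with a cyano group, C1 is a chain carbon bearing one hydrogen, and C9 is the methyl end of the chain.

The step drawn here, read from left to right, is a [1,5]-sigmatropic hydrogen shift.

What has to change? The H9-C9 bond breaks and the H9-C4 bond forms. C9-C5 rises to a double bond, C6-C1 rises to a double bond, C5-C6 drops to a single bond and C1-C4 drops to a single bond. C4 ends as a saturated carbon holding the aryl ring, the vinyl group, C1 and the former H9.

What should that cost? The forecaster reasoned that a strong carbon-hydrogen bond would be only partly repaid at the saddle point. It expected the chain to pay again for a ring-like arrangement. The forecaster thought the aryl and vinyl groups on C4 would stabilise the starting triene more than the transition state. It judged that the cyano aryl group would help only modestly by accepting negative character at C4.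

And the product? The forecaster reasoned that the product would break up the conjugation of the reactant into an isolated diene, vinyl group and aryl group. It expected a loss of alkene substitution as well. The forecaster concluded that these losses would outweigh any relief around C4, so the step should be moderately uphill.

Before any height can mean anything, its terms need fixing: the level is ωB97M-V/def2-TZVP//B3LYP-D3(BJ)/def2-SVP in the gas phase and the energies are given in electronic energy, unless something else is named; a barrier is counted from the reactant at its lowest located minimum. How high is the saddle point, then? The calculation arrives at a barrier in electronic energy above the reactant at its lowest located minimum at ωB97M-V/def2-TZVP//B3LYP-D3(BJ)/def2-SVP in the gas phase that comes to 42.4 kcal/mol. The blind forecast of 34.0 kcal/mol for the barrier in electronic energy above the reactant at its lowest located minimum at ωB97M-V/def2-TZVP//B3LYP-D3(BJ)/def2-SVP in the gas phase lies 8.4 kcal/mol under the calculated value.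

Does that height hang on the choice of functional and basis set? With the saddle point and the minima on both sides kept as optimised at B3LYP-D3(BJ)/def2-SVP, the barrier in electronic energy above the reactant at its lowest located minimum in the gas phase comes to 40.8 kcal/mol at B3LYP-D3(BJ)/def2-SVP, 43.0 kcal/mol at M06-2X/6-31G(d), 43.0 kcal/mol at M06-2X/def2-TZVP, 42.8 kcal/mol at ωB97X-D/def2-TZVP and 42.4 kcal/mol at ωB97M-V/def2-TZVP. How far does each of these sit from the level of the geometries? Set against B3LYP-D3(BJ)/def2-SVP, M06-2X/6-31G(d)//B3LYP-D3(BJ)/def2-SVP raises the barrier, counted from the reactant at its lowest located minimum, by 2.2 kcal/mol, both in electronic energy in the gas phase. Next, set against B3LYP-D3(BJ)/def2-SVP, M06-2X/def2-TZVP//B3LYP-D3(BJ)/def2-SVP raises the barrier, counted from the reactant at its lowest located minimum, by 2.2 kcal/mol, both in electronic energy in the gas phase. Finally, set against B3LYP-D3(BJ)/def2-SVP, ωB97X-D/def2-TZVP//B3LYP-D3(BJ)/def2-SVP raises the barrier, counted from the reactant at its lowest located minimum, by 2.0 kcal/mol, both in electronic energy in the gas phase.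

Where does the step lead? The path ends with a 4.8 kcal/mol reaction energy in electronic energy between the minima at the two ends of the path at ωB97M-V/def2-TZVP//B3LYP-D3(BJ)/def2-SVP in the gas phase. The same path carries a 7.5 kcal/mol reaction energy in electronic energy between the minima at the two ends of the path at B3LYP-D3(BJ)/def2-SVP in the gas phase. The calculation reports a 7.1 kcal/mol reaction energy in electronic energy between the separate, relaxed molecules of the two sides at ωB97M-V/def2-TZVP//B3LYP-D3(BJ)/def2-SVP in the gas phase. The blind forecast of 5.0 kcal/mol for the reaction energy in electronic energy between the separate, relaxed molecules of the two sides at ωB97M-V/def2-TZVP//B3LYP-D3(BJ)/def2-SVP in the gas phase lies 2.1 kcal/mol under the calculated value.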